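One bond has to be made in `C[C:6]#[N+:1][N-:9]/[C:7](C)=[N:5]/c1cccc([N+](=O)[O-])c1>>C[c:6]1[n:1][n:9][c:7](C)[n:5]1-c1cccc([N+](=O)[O-])c1`, and that is C6-N5; no bond has to be broken. Read the left side with me, atom by atom. C6 carries a methyl group and is joined to N1 by a triple bond. N1 bears a formal plus charge and N9, its neighbour, a formal minus charge. N9 is joined by a single bond to C7, which carries a second methyl group and a double bond to N5. N5 in turn carries a benzene ring with a nitro group in the meta position. So you have an open chain of five atoms, C6, N1, N9, C7 and N5, with C6 and N5 at its two ends.

Now the right side. The product holds a five-membered ring, and the benzene ring with its nitro group stands on one of the nitrogens of that ring. The new bond C6-N5 closes the ring. C6-N1, drawn triple on the left, is now a bond of the ring, and so are C7-N5, drawn double on the left, and N9-C7, drawn single on the left. On the right, N1 and N9 carry no formal charge. Both methyl groups stay where they were, on C6 and on C7. As drawn, from left to right, this step is a ring closure of an N-imidoyl nitrile imine to a 4H-1,2,4-triazole.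

Two words on the numbers to come. By bond order is meant the Wiberg bond order in the IAO basis, by charge the IAO charge. Unless something else is named, an energy here is an electronic energy at B3LYP-D3(BJ)/def2-SVP in the gas phase, and a barrier is counted from the minimum at the reactant end of the path.

The path has a single stage. Where on it does the transition state lie? The transition state lies at 14% of the stretch of the path in which the bonds change, and judged by how far the bond changes have come, the transition state is early. How high does that transition state stand? You get a barrier in electronic energy above the minimum at the reactant end of the path at B3LYP-D3(BJ)/def2-SVP in the gas phase that comes to 5.5 kcal/mol, and right beside it a barrier in electronic energy above the minimum at the reactant end of the path at ωB97M-V/def2-TZVP//B3LYP-D3(BJ)/def2-SVP in the gas phase that comes to 4.5 kcal/mol.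

Now put your eye on C6 and N5, the two atoms of the new bond. 26% into the stretch of the path in which the bonds change, the electronic energy at B3LYP-D3(BJ)/def2-SVP in the gas phase stands at 5.0 kcal/mol above the minimum at the reactant end of the path; C6-N5 is 2.33 Å long (bond order 0.26). At what place on the path is C6-N5 half changed? C6-N5 is half changed at 55% of the stretch of the path in which the bonds change. Look once more at C6-N5, the bond that closes the ring. 75% into the stretch of the path in which the bonds change, the electronic energy at B3LYP-D3(BJ)/def2-SVP in the gas phase stands at 15.2 kcal/mol below the minimum at the reactant end of the path; C6-N5 is 1.73 Å long (bond order 0.86). The point at 75% of that stretch is not the path's end: its energy stands 32.9 kcal/mol above the minimum at the product end of the path. The step has a reaction energy of -48.1 kcal/mol in electronic energy between the minima at the two ends of the path at B3LYP-D3(BJ)/def2-SVP in the gas phase. B3LYP-D3(BJ)/def2-SVP puts this step's reaction energy too high: on the same geometries ωB97M-V/def2-TZVP gives -55.3 kcal/mol.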